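The ring of atoms in which the bonds change is drawn in this reaction: `C/[N+:1]([CH2-:6])=[CH:3]/C.c1cncc([C:4]#[CH:7])c1>>C[N:1]1[CH2:6][C:4](c2cccnc2)=[CH:7][C@@H:3]1C`.

The step drawn here, read from left to right, is a 1,3-dipolar cycloaddition of an azomethine ylide to an alkyne.

Which atoms make up that ring? There are five: N1, C3 and C6 from the ylide, C4 and C7 from the alkyne.

What are the two molecules on the left? The ylide `[CH2-:6]/[N+:1](C)=[CH:3]\C` has a formal positive charge on N1, a formal negative charge on C6 and a double bond between N1 and C3. The alkyne `[CH:7]#[C:4]c1cccnc1` is a pyridine ring with an ethynyl group meta to the ring nitrogen; C4 is the alkyne carbon attached to the pyridine ring, and C7 is the terminal alkyne carbon.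

What stands on the right? One neutral molecule, `C[C@H:3]1[CH:7]=[C:4](c2cccnc2)[CH2:6][N:1]1C`, with a five-membered ring that contains N1 and a carbon-carbon double bond.

Which bonds are new? Two bonds form: C6-C4 joins the methylene end of the ylide to the pyridine-bearing alkyne carbon, and C3-C7 joins the methyl-bearing carbon of the ylide to the terminal alkyne carbon.

What becomes of the multiple bonds? C3-N1 drops to a single bond, and C7-C4 drops to a double bond.

What else is drawn at the reacting atoms? N1 bears a methyl group, C7 bears one hydrogen, and C3 is a stereocentre in the product, drawn with one configuration.

The class is one in which two molecules become one; a reaction energy here is the product side's energy less the reactant side's, taken between the separate, relaxed molecules of the two sides; a single level serves throughout, B3LYP-D3(BJ)/def2-SVP in the gas phase, for geometries and harmonic frequencies too. This step's reaction energy is -84.4 kcal/mol in electronic energy and -78.9 kcal/mol with zero-point energy: a correction of +5.5 kcal/mol. The correction is a change in zero-point energy, the energy that every vibration keeps even at absolute zero: where two molecules join, part of their translation and rotation turns into new vibrations, which add to the product side's zero-point energy. For the 22,029 computed steps of whatever class in which two molecules become one, the largest with 28 non-hydrogen atoms, the median correction is +4.5 kcal/mol, four in five from +3.4 kcal/mol to +5.6 kcal/mol; for a step whose class is not counted, that gives: electronic reaction energy plus 4.5 kcal/mol, margin 1.1 kcal/mol. That margin comes from the classes counted, most of them cycloadditions, and holds less often outside them. Narrowed to this class (482 counted steps) the median correction is +4.8 kcal/mol and four in five fall between +4.2 kcal/mol and +5.8 kcal/mol; this step's own correction lies inside that range. With the class known, add 4.8 kcal/mol to a further step's electronic reaction energy to get the one with zero-point energy, with a margin of 1.0 kcal/mol (how far that range reaches from its median); it is the correction's spread that the margin measures: how accurate the reaction energy is at this level is another matter. The coarser rule, worked on this step, gives -79.9 kcal/mol where the calculation has -78.9 kcal/mol: 1.0 kcal/mol apart, inside the coarser rule's margin of 1.1 kcal/mol. The class's rule yields -84.4 kcal/mol plus 4.8 kcal/mol, that is -79.6 kcal/mol, and leaves 0.7 kcal/mol to the computed -78.9 kcal/mol: inside the class's margin of 1.0 kcal/mol; on this step the class's rule is the closer of the two.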